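The bonds to be made and broken stand in the labelled reaction `[BH3-:2][NH3+:8].C[C:4](c1cc(F)cc(F)c1)=[O:1]>>[BH2:2][NH2:8].C[C@@H:4](c1cc(F)cc(F)c1)[OH:1]`. Two bonds form: H2-C4 and H8-O1. Two bonds break: B2-H2 and H8-N8. C4-O1 drops to a single bond, and B2-N8 is drawn as a single bond on both sides of the arrow.

The left side holds two molecules. In `[BH3-:2][NH3+:8]`, boron B2 bears three hydrogens and a formal negative charge, and nitrogen N8 bears three hydrogens and a formal positive charge. In the ketone `C[C:4](=[O:1])c1cc(F)cc(F)c1`, the carbonyl carbon C4 carries a methyl group and a six-membered carbon ring with two fluorine atoms, each meta to the ring carbon bound to C4. O1 is bound to C4 alone.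

Reading the labels across the arrow, H2 starts on boron and ends on carbon, and H8 starts on nitrogen and ends on oxygen. B2 and N8 thus each part with one hydrogen, and the two atoms of the carbonyl group each receive one. In the product `[BH2:2][NH2:8]`, B2 and N8 each hold two hydrogens and bear no formal charge. In the alcohol `C[C@H:4]([OH:1])c1cc(F)cc(F)c1`, C4 has four different neighbours, namely the methyl group, the ring, the former H2 and O1, so it is a stereocentre, and O1 bears the former H8 as a hydroxyl group. None of the bonds at the methyl group, the ring or the fluorine atoms changes. All of this belongs to one step, with one saddle point between the two partners and the two products. How high does that saddle point lie?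

Each number in a solvent rests on single points at the gas-phase geometries, in electronic energy at B3LYP-D3(BJ)/def2-SVP, and is set against the gas phase; the barrier is counted from the complex of the two partners; up to 0.5 kcal/mol counts as about the same. The calculation finds for this step a barrier of 13.8 kcal/mol in the gas phase. Acetonitrile raises the barrier by 3.4 kcal/mol in the conductor-like model and raises it by 5.0 kcal/mol in SMD. Toluene raises the barrier by 1.9 kcal/mol in the conductor-like model and raises it by 2.5 kcal/mol in SMD. In the conductor-like model the barrier comes out 1.5 kcal/mol higher in acetonitrile than in toluene. The charges are IAO charges. The named atoms are boron B2, nitrogen N8, the carbonyl carbon C4, the carbonyl oxygen O1 and the hydrogens H2 and H8: at them H2-C4 and H8-O1 form, B2-H2 and H8-N8 break, C4-O1 drops to a single bond, and B2-N8 stands as a single bond as drawn. Signs aside, the named atoms bear 0.11 e less charge at the transition state than at the reactant end of the path. Of every 100 steps computed alike whose named atoms bear over 0.10 e less charge, signs aside, at the transition state, acetonitrile in the conductor-like model lowers the barrier in 31, leaves it about the same in 36 and raises it in 33: this step is one of the 33 with the higher barrier; in SMD acetonitrile raises this step's barrier.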